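Looking at `C[C@@]12[C@@H](C[C@@H](CC2)[C:4]#[CH:1])[C@H](C)C(=O)C=C1.c1(ccc(cc1)F)C[N:8]=[N+:2]=[N-:5]>>C1[C@@H]2[C@@](CC[C@H]1[c:4]1[n:5][n:2][n:8](Cc3ccc(cc3)F)[cH:1]1)(C=CC(=O)[C@H]2C)C`, the forecaster thought first of what lies outside the reacting atoms. The forecaster saw the drawings, the changing bonds, the method and what was asked, but no number. Read left to right, the step is a cycloaddition of an azide to a terminal alkyne that gives the 1,4-triazole.

In the substrate the alkyne stands on a ring carbon: C4 is bonded to that carbon and C1 bears a hydrogen. In the fluorobenzyl azide, N8 carries the benzylic carbon and N5 is the terminal nitrogen. The new bonds are C1-N8 and C4-N5.

The forecaster reasoned that the enone, the ring methyl groups and the fluorine should have next to no effect on the electronics. It judged the alkyne unactivated and the benzyl group an ordinary alkyl substituent on the azide. The main cost was expected to be the bending of the azide and the alkyne out of linearity. The forecaster argued that neither partner should be polarised enough to offset that cost. It thought that the large fragments might gain a little attraction at the saddle point. It also expected the branched ring substituent at C4 to add slight resistance. The forecaster concluded that these two effects should roughly cancel. The barrier should then be an ordinary one for such a pair.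

The forecaster pictured a transition state with two forming bonds of close length. It reasoned that the secondary carbon on C4 should keep N5 slightly further away. It expected the bare terminal carbon C1 to come closer to N8.

The coordinates and energies are those of OrbMol v2, a neural network potential. The potential was built to copy ωB97M-V/def2-TZVPD. Geometries and energies both carry a correction from a small network trained on related steps at the potential's target DFT level. Values are gas-phase electronic energy, counted from the separated molecules. For the height of the step, the computation yields a 17.8 kcal/mol barrier. The blind forecast of 20.0 kcal/mol for the barrier was 2.2 kcal/mol too high. Across the step as a whole, the computed energies show a reaction energy that comes to -74.8 kcal/mol between the separate, relaxed molecules of both sides. The barrier is that of a single starting conformer.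

The triazole ring shows C1-N8 of length 1.35 Å at the path's end and C4-N5 at 1.36 Å at the product end. The charges and the Wiberg bond orders are those of GFN2-xTB. The two forming bonds show a C1-N8 bond order of 0.28 at the transition state and a C4-N5 bond order of 0.27. Within the alkyne and the azide, the same structure has a C1-C4 bond order of 2.57, an N8-N2 bond order of 1.44 and an N2-N5 bond order of 2.11.

The optimised saddle point shows C1-N8 measuring 2.11 Å in the transition state. The guess of 2.15 Å for C1-N8 lay 0.04 Å too long. The partner bond stands with a C4-N5 length of 2.16 Å at the saddle point. The guess of 2.20 Å for C4-N5 was 0.04 Å too long.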